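Start with the substrate as drawn, `Fc1ccccc1[C@@H:8]1[CH:1]=[CH:6][CH2:4]1`. It is a cyclobutene, and its ring has four carbons: C8, C1, C6 and C4. C1 and C6 share the ring double bond and carry one hydrogen each. C4 is a plain methylene with two hydrogens. C8 carries one hydrogen and an aryl ring, and it is the only stereocentre as drawn. That aryl ring has a fluorine on the ortho carbon, one atom along from the ring carbon attached to C8. The aryl group therefore sits directly on a reacting atom.

C8 is also bonded to C4, and C8-C4 breaks as the ring opens. C8-C1 rises to a double bond, C6-C4 rises to a double bond, and C1-C6 drops to a single bond. An open diene results, with the aryl group at one end and a methylene end at the other.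

Both paths make these same changes at the same atoms. They part over the arrangement of groups about C8-C1. One path ends at the Z-alkene, `C=C/C=C\c1ccccc1F`, and the other at the E-alkene, `C=C/C=C/c1ccccc1F`. For the Z-alkene, the labelled change is `Fc1ccccc1[C@@H:8]1[CH:1]=[CH:6][CH2:4]1>>Fc1ccccc1/[CH:8]=[CH:1]\[CH:6]=[CH2:4]`.

The forecaster pictured the two ring ends rotating as C8-C4 stretches, and it reasoned that the aryl group could swing outward or inward. Outward rotation would lead to the E-alkene, and inward rotation would lead to the Z-alkene. The forecaster thought of the aryl group as a donor through its filled pi system. Such a donor should do best outward, where its pi density would avoid repulsive overlap with the stretching bond. Inward rotation would push the ring toward the C6-C4 end of the diene, where it should meet electronic repulsion and the hydrogens on C4 and C6. The ortho fluorine was thought to make that inward passage worse, since the ring would have to twist out of conjugation to get by. The forecaster expected that the E-alkene path would have the lower barrier. The forecaster judged that the ortho fluorine would enlarge the gap somewhat, and it guessed a figure for that gap.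

What follows is electronic energy at ωB97M-V/def2-TZVP on geometries from B3LYP-D3(BJ)/def2-SVP in the gas phase wherever nothing else is named, with each barrier counted from the reactant at its lowest located minimum. The blind forecast that the E-alkene path would have the lower barrier holds: the barrier in electronic energy above the reactant at its lowest located minimum at ωB97M-V/def2-TZVP//B3LYP-D3(BJ)/def2-SVP in the gas phase on the Z-alkene path, 39.4 kcal/mol, is higher than that on the E-alkene path, 31.4 kcal/mol. On the size of the gap, the blind forecast of 4.0 kcal/mol for the gap by which the E-alkene path would lie below the other, both barriers taken in electronic energy above the reactant at its lowest located minimum at ωB97M-V/def2-TZVP//B3LYP-D3(BJ)/def2-SVP in the gas phase, came out 4.0 kcal/mol too small.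

Side by side, the barrier in electronic energy above the reactant at its lowest located minimum at ωB97M-V/def2-TZVP//B3LYP-D3(BJ)/def2-SVP in the gas phase of the E-alkene path lies 8.0 kcal/mol below that of the Z-alkene path. The E-alkene path is favoured over the Z-alkene path, of the paths computed.

Now to the transition states themselves. For the bookkeeping on bonds and atoms, the bond orders are of Wiberg's kind, in the IAO basis and the charges are IAO charges, at B3LYP-D3(BJ)/def2-SVP. How far along does each path stand at its saddle point? The transition state is central in both paths. The bond to inspect on each path is the one that has to go. Here, C8-C4 at the Z-alkene transition state, 2.20 Å, is longer than that bond at the E-alkene transition state, 2.15 Å. And what of the charge at the two ends of that bond? The two paths are about the same in the charge on C8 and the charge on C4, all at the transition state.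

Beyond the saddle points come the two dienes. The reaction energy in electronic energy between the separate, relaxed molecules of the two sides at ωB97M-V/def2-TZVP//B3LYP-D3(BJ)/def2-SVP in the gas phase on the Z-alkene path, -9.5 kcal/mol, is higher than that on the E-alkene path, -11.4 kcal/mol.

A second pair of barriers stands beside the first: the barrier in electronic energy above the reactant at its lowest located minimum at B3LYP-D3(BJ)/def2-SVP in the gas phase on the E-alkene path, 27.4 kcal/mol, is lower than that on the Z-alkene path, 35.4 kcal/mol.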